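What can be read off `N#CC/C=[C:4]1\[CH2:2][C:7](=O)[O:9]1` before any energy is known? The ring has four members: O9, C4, C2 and C7. C7 carries a carbonyl oxygen outside the ring. C4 carries an exocyclic double bond to a carbon that bears a cyanomethyl group. C2 is a methylene group between C4 and C7. The products are `N#CCC=[C:4]=[O:9]` and `O=[C:7]=[CH2:2]`. For these to arise, C2-C4 breaks and C7-O9 breaks, while C2-C7 rises to a double bond and O9-C4 rises to a double bond. Each fragment ends as a ketene.

How demanding should this be? The forecaster reasoned that a four-centre fragmentation of this kind is formally forbidden, so it expected a path on which the ester carbon-oxygen bond would stretch ahead of the carbon-carbon bond. It expected positive charge to build on C7 and negative charge on O9. The forecaster thought that the cyanomethyl group would matter only through a small inductive effect. It reasoned that opening the small ring would ease the climb, but that cleaving two sigma bonds would still be costly. For the reaction energy, the forecaster argued that ketenes should lie high in energy and that an electronic energy would count nothing for entropy, so it expected a net cost that ring opening would offset in part.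

Which barrier is meant has to be fixed before a number is quoted: the level is ωB97M-V/def2-TZVP//B3LYP-D3(BJ)/def2-SVP in the gas phase and the energies are given in electronic energy, unless something else is named; a barrier is counted from the reactant at its lowest located minimum. In the calculation the saddle point stands as a 48.6 kcal/mol barrier in electronic energy above the reactant at its lowest located minimum at ωB97M-V/def2-TZVP//B3LYP-D3(BJ)/def2-SVP in the gas phase. The blind forecast of 40.0 kcal/mol for the barrier in electronic energy above the reactant at its lowest located minimum at ωB97M-V/def2-TZVP//B3LYP-D3(BJ)/def2-SVP in the gas phase was 8.6 kcal/mol too low. Next, the energy of the two ketenes against the lactone: the blind forecast of 20.0 kcal/mol for the reaction energy in electronic energy between the separate, relaxed molecules of the two sides at ωB97M-V/def2-TZVP//B3LYP-D3(BJ)/def2-SVP in the gas phase was 10.1 kcal/mol too low.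

What does the choice of level do on the same geometries? Side by side, the barrier in electronic energy above the reactant at its lowest located minimum in the gas phase, always with the saddle point and the minima on both sides as optimised at B3LYP-D3(BJ)/def2-SVP, comes to 48.2 kcal/mol at B3LYP-D3(BJ)/def2-SVP, 49.6 kcal/mol at B3LYP/6-31G(d), 48.7 kcal/mol at PBE0-D3(BJ)/def2-TZVP, 48.3 kcal/mol at ωB97X-D/6-311+G(d,p) and 48.6 kcal/mol at ωB97M-V/def2-TZVP. As shifts, set against B3LYP-D3(BJ)/def2-SVP, B3LYP/6-31G(d)//B3LYP-D3(BJ)/def2-SVP raises the barrier, counted from the reactant at its lowest located minimum, by 1.4 kcal/mol, both in electronic energy in the gas phase. Further, set against B3LYP-D3(BJ)/def2-SVP, PBE0-D3(BJ)/def2-TZVP//B3LYP-D3(BJ)/def2-SVP moves the barrier, counted from the reactant at its lowest located minimum, by 0.5 kcal/mol, which counts as about the same, both in electronic energy in the gas phase. Likewise, set against B3LYP-D3(BJ)/def2-SVP, ωB97X-D/6-311+G(d,p)//B3LYP-D3(BJ)/def2-SVP moves the barrier, counted from the reactant at its lowest located minimum, by 0.1 kcal/mol, which counts as about the same, both in electronic energy in the gas phase.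

And a surrounding medium? For acetonitrile, going from the gas phase to a conductor-like polarizable continuum model of acetonitrile at B3LYP-D3(BJ)/def2-SVP, in electronic energy, lowers the barrier, counted from the reactant at its lowest located minimum, by 4.6 kcal/mol, and going from the gas phase to the SMD (solvation model based on density) continuum model of acetonitrile at B3LYP-D3(BJ)/def2-SVP, in electronic energy, lowers the barrier, counted from the reactant at its lowest located minimum, by 4.2 kcal/mol. For toluene, going from the gas phase to a conductor-like polarizable continuum model of toluene at B3LYP-D3(BJ)/def2-SVP, in electronic energy, lowers the barrier, counted from the reactant at its lowest located minimum, by 2.5 kcal/mol, and going from the gas phase to the SMD (solvation model based on density) continuum model of toluene at B3LYP-D3(BJ)/def2-SVP, in electronic energy, lowers the barrier, counted from the reactant at its lowest located minimum, by 1.5 kcal/mol.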